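Could you walk me through `[CH:5]#[N+:4][CH2-:3].C1C[C:6](=[O:1])C1>>C1C[C:6]2(C1)[CH:5]=[N:4][CH2:3][O:1]2`, bond by bond?

Gladly, and we start with the bonds that have to be made and broken. Two bonds form, C5-C6 and C3-O1, and nothing on the drawing breaks outright. C6-O1 drops to a single bond, and N4-C5 drops from a triple to a double bond.

Now read the partners. In `[CH:5]#[N+:4][CH2-:3]` the three atoms C5, N4 and C3 stand in a row, with the formal positive charge on N4 and the formal negative charge on C3. The ketone `[O:1]=[C:6]1CCC1` is a four-membered ring with a carbonyl group. The carbon of that group is C6 and its oxygen is O1. So C5 and C3, the two ends of the row, each find a partner in the carbonyl group: C5 goes to C6 and C3 goes to O1. The product `C1=NCOC12CCC2` has a five-membered ring that shares one carbon with the four-membered ring of the ketone. The drawing shows both new bonds under one arrow, and their timing is a question for the path.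

The step drawn here, read from left to right, is a 1,3-dipolar cycloaddition of a nitrile ylide to a carbonyl group.

With the structures read, we can walk along the path, and I will give the conventions once so that you can read every number that comes. Unless something else is named, an energy here is an electronic energy at B3LYP-D3(BJ)/def2-SVP in the gas phase, and a barrier is counted from the complex of the two partners. For the bonds, charges are IAO charges and bond orders are Wiberg bond orders in the IAO basis.

Keep your eye on two pairs of atoms, C5 with C6 and C3 with O1. 3% into the stretch of the path in which the bonds change, the electronic energy at B3LYP-D3(BJ)/def2-SVP in the gas phase stands at 4.9 kcal/mol above the complex of the two partners; C5-C6 is 2.56 Å long (bond order 0.09), C3-O1 is 2.69 Å long (0.03).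

Where does the transition state lie? The transition state lies at 36% of the stretch of the path in which the bonds change. For the height of that transition state, the calculation gives a barrier in electronic energy above the complex of the two partners at B3LYP-D3(BJ)/def2-SVP in the gas phase that comes to 10.5 kcal/mol. Right beside it stands a barrier in electronic energy above the complex of the two partners at ωB97M-V/def2-TZVP//B3LYP-D3(BJ)/def2-SVP in the gas phase that comes to 10.6 kcal/mol.

You asked for the bonds one at a time, and the two labels are what to compare now. Do C5-C6 and C3-O1 change together, or one after the other? Along the path C5-C6 changes before C3-O1. Along the path the bonds change in one stage. Which of the two new bonds has come further at the transition state? At the transition state, C5-C6 is further along than C3-O1. At what point is each of them half changed? C5-C6 is half changed at 42% of the stretch of the path in which the bonds change, and C3-O1 is half changed at 63% of that stretch.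

Now return to our two pairs, C5 with C6 and C3 with O1. 75% into the stretch of the path in which the bonds change, the electronic energy at B3LYP-D3(BJ)/def2-SVP in the gas phase stands at 12.5 kcal/mol below the complex of the two partners; C5-C6 is 1.55 Å long (bond order 0.93), C3-O1 is 2.02 Å long (0.61). At 75% of that stretch the path is not yet at its end: the energy there lies 32.8 kcal/mol above the minimum at the product end of the path. In the calculation, the step has a reaction energy of -45.3 kcal/mol in electronic energy between the minima at the two ends of the path at B3LYP-D3(BJ)/def2-SVP in the gas phase. On the same geometries the more reliable ωB97M-V/def2-TZVP gives this step a reaction energy of -52.3 kcal/mol.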